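`C[Si](C)(C)Cc1ccc(-[c:2]2[n:9][s:5][c:4](=O)[o:8]2)s1`

What happens to this ring when it gives off carbon dioxide, and how high is the barrier?

Look at the groups on the reacting atoms as drawn: C2 carries a thiophene ring and C4 carries an exocyclic carbonyl oxygen, in `C[Si](C)(C)Cc1ccc(-[c:2]2[n:9][s:5][c:4](=O)[o:8]2)s1>>C[Si](C)(C)Cc1ccc([C:2]#[N+:9][S-:5])s1.O=[C:4]=[O:8]`. As drawn, from left to right, this step is a loss of carbon dioxide from a 1,3,4-oxathiazol-2-one to a nitrile sulfide.

The reactant is a single molecule made of two rings joined by one carbon-carbon bond. One ring is the thiophene. It is joined through a carbon next to its sulfur, and the other carbon next to that sulfur bears a methylene group with a trimethylsilyl group on it. The second ring is a five-membered heterocycle containing two carbons, one nitrogen, one sulfur and one oxygen.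

Now walk round that heterocycle by its labels. C2 is bonded to N9 and to O8, N9 is bonded to S5, S5 is bonded to C4, and C4 is bonded back to O8. Neither C2 nor C4 bears a hydrogen, and N9, S5 and O8 carry no substituent beyond their ring neighbours.

Two bonds break: C2-O8 and S5-C4. C4-O8 lies between these two bonds, and cutting both frees C4 and O8, along with the carbonyl oxygen, as carbon dioxide. The other fragment keeps C2, N9 and S5 on the thiophene. In that product, C2-N9 is drawn as a triple bond, N9 bears a formal positive charge, and S5 is a terminal atom with a formal negative charge. In carbon dioxide, C4-O8 is a double bond, and C4 bears O8 and the former carbonyl oxygen.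

Barriers from the reactant at its lowest located minimum, in electronic energy, in the gas phase, on geometries optimised at B3LYP-D3(BJ)/def2-SVP. The barrier of this step: 33.4 kcal/mol at B3LYP/def2-SVP; 33.3 kcal/mol at B3LYP-D3(BJ)/def2-SVP; the move, -0.1 kcal/mol. Over 97 steps of the class, computed alike, that change has a median of -0.2 kcal/mol; its middle eight tenths run from -0.4 kcal/mol to -0.1 kcal/mol: this step lies at the upper edge of that span. The class's median move, -0.2 kcal/mol, is small: what counts on a next step of this class computed alike is the allowance: the barrier at B3LYP/def2-SVP with the median added came within 0.2 kcal/mol of the barrier at B3LYP-D3(BJ)/def2-SVP in eight of ten or more of these steps. For this step too the sum came within the allowance: 33.2 kcal/mol, 0.1 kcal/mol from its barrier at B3LYP-D3(BJ)/def2-SVP. With the geometries unchanged, a better level, ωB97M-V/def2-TZVP, gives this step a barrier of 41.0 kcal/mol.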